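The question is which bonds change in `C[C:6]#[N+:4][CH-:1]/[CH:5]=[C:2](/c1ccccc1)[CH3:10]>>C/[CH:6]=[N:4]/[CH:1]=[CH:5]\[C:2](c1ccccc1)=[CH2:10]` and what barrier the calculation gives for this step.

H10-C6 has to be made and H10-C10 has to be broken. The step drawn here, read from left to right, is a [1,6] shift of hydrogen from a methyl group, cis to the dipole on the far carbon of the vinyl group, to the nitrile carbon of a C-vinyl nitrile ylide, giving a 2-azatriene.

The reactant is a chain of six heavy atoms running from C6 through N4, C1, C5 and C2 to C10. N4 carries a positive formal charge and C1 a negative one. As drawn, C6 is triply bonded to N4 and also bears a methyl group, while C1 and C5 each bear one hydrogen. C2 carries the phenyl group and the methyl carbon C10, which holds H10. In the product, the formal charges are gone from N4 and C1, and C6 is doubly bonded to N4 and bears the former H10 beside its methyl group. C5-C1 rises to a double bond. C2-C5 drops to a single bond. C10-C2 rises to a double bond, and C10 becomes a methylene end with two hydrogens.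

The geometries are those optimised in the gas phase, and a solvent model enters by single-point energies on them; every barrier here is an electronic energy at B3LYP-D3(BJ)/def2-SVP; barriers are heights above the reactant at its lowest located minimum. For this step a barrier of 13.6 kcal/mol in a conductor-like polarizable continuum model of acetonitrile stands beside one of 14.2 kcal/mol in the SMD (solvation model based on density) continuum model of acetonitrile: the change of model shifts the barrier by +0.6 kcal/mol. Looking at all 166 counted steps of this class, the shifts centre on a median of +0.6 kcal/mol, with eight of ten inside +0.5 kcal/mol to +0.8 kcal/mol; this step is one of the counted; it lies within that span. If a further step of this class is in question, the barrier in the SMD model of acetonitrile is estimated as the one in the conductor-like model of acetonitrile plus 0.6 kcal/mol; the margin on that is 0.2 kcal/mol (so far does the span reach from its median); the margin is on the shift alone, not on how true either model is. Put to this step, the rule gives 13.6 kcal/mol plus 0.6 kcal/mol, or 14.2 kcal/mol: to the tenth the barrier computed in the SMD model of acetonitrile; without the 0.6 kcal/mol of the rule the gap is 0.6 kcal/mol.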